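A: How high is the barrier for this step?

B: We start from the drawing, and the energy comes at the end. `[RhH2+:5]<-1<-2(<-[CH:3](c3c(C4CCCCC4)nn(C)c(=O)c3N)=[CH2:4]1)(<-[P:2](C)(C)CCC[P:1]2(C)C)<-[OH]C>>[RhH+:5]<-1([C@@H:3]([CH3:4])c2c(c(n(nc2C2CCCCC2)C)=O)N)(<-[OH]C)<-[P:2](CCC[P:1]1(C)C)(C)C`

A: Where do the geometries and figures come from?

B: A neural network potential named OrbMol v2 provided coordinates and energies.

A: What kind of step are we looking at?

B: The change drawn is an insertion of an alkene into one rhodium-hydrogen bond of a cationic dihydride.

A: What do you read on the left of the drawing?

B: Rh5 carries H5, a further hydride and the alkene C3-C4 held side-on. C4 is a terminal methylene carbon, and C3 carries a pyridazinone ring with a cyclohexyl group, an amino group and a methyl group on nitrogen.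

A: What else sits on the metal, and what is the overall charge?

B: The ligands on Rh5 at the start include bis(dimethylphosphino)propane and methanol. The whole is a singly charged cation, taken without a counterion.

A: Which bonds change?

B: C4-H5 forms while Rh5-H5 and Rh5-C4 turn into an agostic contact. On the right, C3 sits on Rh5 through a single bond, and C4 has become a methyl group. The drawing leaves it out, but at the end H5 and C4 are still held by Rh5, an agostic contact.

A: Does the alkene have to turn before H5 can move?

B: At the start the alkene is already lined up with the bond from Rh5 to H5.

A: The drawing gives no shapes. How do the distances run across the three points?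

B: In the first minimum Rh5-H5 is 1.58 Å, at the saddle point 1.63 Å, in the second minimum 1.88 Å. Rh5-C4 goes from 2.29 Å through 2.26 Å at the transition state to 2.34 Å. C3-C4 is 1.38 Å in the first minimum, 1.42 Å in the transition state and 1.50 Å in the second minimum. At the saddle point Rh5-C3 is 2.19 Å, in the second minimum 2.07 Å. In the first minimum Rh5-P1 is 2.38 Å, at the transition state 2.33 Å, in the second minimum 2.23 Å. Rh5-P2 moves from 2.26 Å in the first minimum to 2.30 Å at the transition state and to 2.36 Å in the second minimum.

A: And the new bond to H5?

B: In the second minimum C4-H5 stands at 1.18 Å. No length is given for C4-H5 at the transition state, where the method is less sure.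

A: At what level are the energies given?

B: OrbMol v2 was fitted to ωB97M-V/def2-TZVPD, and a small network taught at that level on like steps corrected the electronic energies. Electronic energies hold no zero-point energy, and a hydrogen moves in this step. Gas-phase electronic energy is meant, counted from the starting minimum.

A: What is the figure, then?

B: The step climbs a barrier that comes to 3.2 kcal/mol. The barrier rests on a single starting conformer.

A: What does the second minimum face in the reverse direction?

B: It faces a return barrier of 6.9 kcal/mol. Counted from the start, the final form is 3.7 kcal/mol lower.

A: How many ligand arrangements went into this?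

B: One arrangement of the ligands was computed. Only this step of the cycle was calculated.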